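Bonds to sort out in `C[C:7](C)=[C:6]=O.CC[C:5](C)=[C:1]=O>>CC[C@@:5]1(C)[C:6](=O)[C:7](C)(C)[C:1]1=O`: C7-C1 and C6-C5 have to be made, and nothing has to be cut outright, though C7-C6 and C5-C1 each drop to a single bond. As drawn, from left to right, this step is a [2+2] cycloaddition of two ketenes to a cyclobutane-1,3-dione. The left side holds two molecules. C7 and C6 belong to dimethylketene, `C[C:7](C)=[C:6]=O`: C7 is its substituted end, bearing two methyl groups, and C6 is its central carbon, double-bonded to oxygen. C5 and C1 belong to ethylmethylketene, `CC[C:5](C)=[C:1]=O`: C5 is its substituted end, bearing a methyl and an ethyl group, and C1 is its central carbon, also double-bonded to oxygen. C7-C1 joins the substituted end of dimethylketene to the central carbon of ethylmethylketene. C6-C5 joins the central carbon of dimethylketene to the substituted end of ethylmethylketene. The right side holds one molecule, `CC[C:5]1(C)[C:6](=O)[C:7](C)(C)[C:1]1=O`, a diketone whose ring has four carbons. On this side C7 and C5 are quaternary carbons, and C6 and C1 are ketone carbons standing opposite each other. Energies, geometries and harmonic frequencies alike come from B3LYP-D3(BJ)/def2-SVP, gas phase; each reaction energy is the difference between the separate, relaxed molecules of the two sides: what the product side has, less what the reactant side has; in this class two molecules become one; free energies are for ideal gases at 298.15 K, each species at 1 atm. In electronic energy the reaction energy is -33.4 kcal/mol, in free energy -16.5 kcal/mol: this step's correction comes to +16.9 kcal/mol. +14.5 kcal/mol is the entropy term by itself: two freely moving molecules have become one, which trades translation and rotation for vibration; the remaining +2.4 kcal/mol of the correction comes from zero-point energy and thermal enthalpy. Leaving the class aside and counting all 22,021 computed steps in which two molecules become one, none larger than 28 non-hydrogen atoms, the corrections have their median at +18.1 kcal/mol; +16.1 kcal/mol to +19.7 kcal/mol holds four in five; so a step of no known class is estimated by its electronic reaction energy plus 18.1 kcal/mol, with 2.0 kcal/mol as the margin. That margin comes from the classes counted, most of them cycloadditions, and does not hold for every class: many steps that join two molecules add only about 15 kcal/mol. +16.6 kcal/mol is the median correction of 52 counted steps of this one class; four in five of them lie from +15.8 kcal/mol to +17.3 kcal/mol; this step's own correction lies inside that range. On a further step of the class the estimate of the reaction energy in free energy is its electronic reaction energy plus 16.6 kcal/mol, give or take 0.8 kcal/mol, as far as that range reaches from the median; a margin here is on the correction alone, not on the reaction energy's own accuracy. The coarser rule, worked on this step, gives -15.3 kcal/mol where the calculation has -16.5 kcal/mol: 1.2 kcal/mol apart, inside the coarser rule's margin of 2.0 kcal/mol. By the class's median, -33.4 kcal/mol plus 16.6 kcal/mol, the estimate for this step is -16.8 kcal/mol: a gap of 0.3 kcal/mol to the computed -16.5 kcal/mol, inside the class's margin of 0.8 kcal/mol; on this step the class's rule is the closer of the two.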